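Where along its path does the saddle point of this step lie, and how does that stand among the steps of its class?

At the reactant end of the path, before any bond has started to change, one molecule is present and its five-membered ring is closed. The step as drawn is `O=[c:4]1[o:6][c:8](-c2ccc(-c3ccccc3Cl)s2)[n:1][s:7]1>>O=[C:4]=[O:6].Clc1ccccc1-c1ccc([C:8]#[N+:1][S-:7])s1`. As drawn, from left to right, this step is a loss of carbon dioxide from a 1,3,4-oxathiazol-2-one to a nitrile sulfide.

Going round the ring of the reactant, C4 is bonded to O6, O6 to C8, C8 to N1, N1 to S7, and S7 back to C4. C4 carries a further oxygen outside the ring as a carbonyl group, so this carbon stands between O6 and S7 and holds no other group. C8 stands between O6 and N1 and carries the one substituent on the ring, a thiophene ring joined through the carbon next to the thiophene sulfur. The carbon on the other side of that sulfur bears a benzene ring, and this benzene ring has a chlorine on the carbon next to the bond between the two rings. N1 and S7 carry no substituent, and none of the five ring atoms bears a hydrogen.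

Two bonds break in this step: C8-O6, between the substituted ring carbon and the ring oxygen, and S7-C4, between the ring sulfur and the carbonyl carbon. These two bonds share no atom, and the ring is cut in two places. No bond forms between atoms that were apart in the reactant. C4-O6 rises to a double bond, and the fragment made of C4, O6 and the carbonyl oxygen departs as `O=[C:4]=[O:6]`, with C4 bonded to two oxygens and to no sulfur. The other fragment is `[S-:7][N+:1]#[C:8]c1ccc(-c2ccccc2Cl)s1`. In it the atoms run from C8 through N1 to S7, C8-N1 is drawn as a triple bond, N1 bears a formal positive charge and S7 a formal negative charge. The nitrogen-sulfur link is present on both sides of the arrow. The thiophene ring with its chlorinated benzene ring stays bonded to C8 and is drawn the same on both sides.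

A bond's progress is the share made of its change in Wiberg bond order from end to end of the path; the energies, electronic, in the gas phase, at B3LYP-D3(BJ)/def2-SVP, count from the minimum at the reactant end of the path. The barrier comes to 33.5 kcal/mol, the reaction energy to +7.6 kcal/mol. The saddle point has C8-O6 at 2.04 Å (bond order 0.27) and S7-C4 at 2.19 Å (bond order 0.53). At the saddle point the two breaking bonds have come 61% of their way on the mean; its class, 44 steps computed alike, has a median of 62%, with eight of ten from 61% to 63%: this step lies at the lower edge of that span, within a point of its end. Of these steps the half with a reaction energy of +8.6 kcal/mol or under has its saddle points at a median of 62%, the other half at 62%: within a point of each other: in this class the two halves do not part; this step is of the less uphill half. Its class beside two others computed alike, in the order of their median reaction energies; each gives that median and the median of how far the bonds have come at the saddle points: 67 steps of the kind an allylboration of an aldehyde: -36.4 kcal/mol, 38%; 94 steps of the kind a six-electron ring closure of a dienylketene to a cyclohexa-2,4-dienone: -28.2 kcal/mol, 28%; this step's own class, 44 steps: +8.6 kcal/mol, 62%. Over the steps of this step's class the bond in C8-O6's place is the further along at the saddle point in 100 of every 100, the one in S7-C4's place in 0; in 0 the two are level or no call can be made; in this step C8-O6 is the further along. Within one point of the median of this step's class: there lie eight of ten or more of its steps, and so much a next step of the class has to allow for. With the geometries unchanged, a better level, ωB97M-V/def2-TZVP, gives this step a barrier of 41.8 kcal/mol and a reaction energy of +17.8 kcal/mol. At ωB97M-V/def2-TZVP the median reaction energy for this step's class would be about +18 kcal/mol in place of +8.6 kcal/mol.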